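Start with the drawing, and keep your eye on the groups around the reacting atoms: `CN[CH:3]1[O:1][CH:7]1N>>CN[C:3](=[O:1])[CH2:7]N`. A class here gathers steps in which the same bonds change; in this step a carbon-hydrogen bond forms, a carbon-hydrogen bond breaks, a carbon-oxygen bond breaks and a carbon-oxygen single bond becomes a double bond; its fellow members are steps that start from one molecule, from two public data sets, recomputed here. For the class it counts which bonds change and which of them share an atom, nothing else in the molecule; no member has more than 9 non-hydrogen atoms.

Where do the groups sit? The reactant is an epoxide, a three-membered ring of C3, O1 and C7. C3 carries a methylamino group and the hydrogen H3. C7, its neighbour in the ring, carries an amino group and one further hydrogen. Each ring carbon holds an oxygen and a nitrogen, then, and you can tell the two carbons apart by the methyl group on the nitrogen at C3.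

Count the atoms on each side of the arrow and you get the same formula: this is an isomerisation of one molecule, with nothing added and nothing lost.

Which bonds have to change? H3 changes carbon: C3-H3 breaks and C7-H3 forms. The ring opens at C7-O1, which breaks, while C3-O1 rises to a double bond.

What do you get? An open-chain amide, with C3 now a carbonyl carbon bearing the methylamino group and C7 a methylene carbon bearing the amino group.

And at the saddle point? There C3, H3, C7 and O1 form a ring of four atoms.

Gas phase, electronic energies, barriers from the minimum at the reactant end of the path; the geometries come from B3LYP-D3(BJ)/def2-SVP. This step's barrier reads 34.7 kcal/mol at M06-2X/def2-TZVP and 32.1 kcal/mol at ωB97M-V/def2-TZVP, a move by -2.6 kcal/mol. The 64 steps of its class computed alike show -2.3 kcal/mol in the median for that change, eight of ten between -2.9 kcal/mol and -1.5 kcal/mol: this step lies inside that span. For a next step computed alike expect the barrier at ωB97M-V/def2-TZVP within 0.8 kcal/mol of its barrier at M06-2X/def2-TZVP plus the class's median: it held in eight of ten or more of these steps. With nothing added this step's barriers at M06-2X/def2-TZVP and at ωB97M-V/def2-TZVP lie 2.6 kcal/mol apart; adding the median gives 32.4 kcal/mol and leaves 0.3 kcal/mol: within the allowance. The 64 steps counted include this step.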